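What do we actually have in hand? Start at the reactant end of the path, with the reaction as drawn: `CC(C)C[C@@:5]1(C)[CH:6]=[CH:3][CH2:7][S:8]1(=O)=O>>CC(C)C/[C:5](C)=[CH:6]/[CH:3]=[CH2:7].O=[S:8]=O`. The step drawn here, read from left to right, is a cheletropic loss of sulfur dioxide from a 3-sulfolene to a diene.

The reactant is a five-membered ring of one sulfur and four carbons. Read the labels round it: S8 is bonded to C5 and to C7, C5 to C6, C6 to C3 by a double bond, and C3 to C7. S8 carries two oxygens. C5 carries a methyl group and an isobutyl group, and C7 is a methylene group.

Now compare the two sides of the drawing. C5-S8 breaks and C7-S8 breaks, and S8 leaves with both its oxygens as sulfur dioxide. C5-C6 rises to a double bond, C3-C7 rises to a double bond, and C6-C3 drops to a single bond. The chain of C5, C6, C3 and C7 stays whole, and the methyl and isobutyl groups stay on C5.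

The drawing lists what changes and is silent on how. What, then, has to be known? How high is the pass between the two ends? Where along the path does the transition state lie? Does the path pass through an intermediate, or does it run in one stretch? And do the two bonds to sulfur go in one motion, or one at a time?

Any answer needs its terms fixed. Barriers are counted from the minimum at the reactant end of the path; unless something else is named they are given in electronic energy, in the gas phase, at B3LYP-D3(BJ)/def2-SVP. The bond orders are of Wiberg's kind, in the IAO basis.

The thing to watch is the pair of bonds to sulfur, and a point on the climb is the place to begin. At 26% of the stretch of the path in which the bonds change the electronic energy at B3LYP-D3(BJ)/def2-SVP in the gas phase is 13.3 kcal/mol above the minimum at the reactant end of the path, with C5-S8 at 2.22 Å (bond order 0.50), C7-S8 at 1.90 Å (0.70).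

A single point on the climb leaves the top unlocated. Where is the top of the pass? The transition state lies at 54% of the stretch of the path in which the bonds change. And how high does it stand? The calculation puts the pass at a barrier in electronic energy above the minimum at the reactant end of the path at B3LYP-D3(BJ)/def2-SVP in the gas phase that comes to 20.2 kcal/mol. Beside it stands a barrier in electronic energy above the minimum at the reactant end of the path at ωB97M-V/def2-TZVP//B3LYP-D3(BJ)/def2-SVP in the gas phase that comes to 34.1 kcal/mol.

How is that position along the path to be read? Judged by how far the bond changes have come, the transition state is central. And the shape of the path, with or without an intermediate? The path runs in one stage.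

That leaves the two bonds to sulfur, each taken on its own. C5-S8 is half changed at 41% of the stretch of the path in which the bonds change. C7-S8 is half changed at 57% of that stretch. C5-S8 is further along than C7-S8 at the transition state.

What remains of those two bonds on the far side of the pass? At 98% of the stretch of the path in which the bonds change the electronic energy at B3LYP-D3(BJ)/def2-SVP in the gas phase is 9.6 kcal/mol above the minimum at the reactant end of the path, with C5-S8 at 2.89 Å (bond order 0.04), C7-S8 at 2.77 Å (0.08). At 98% of that stretch the path is not yet at its end: the energy there lies 10.1 kcal/mol above the minimum at the product end of the path. The last number is a reaction energy in electronic energy between the minima at the two ends of the path at B3LYP-D3(BJ)/def2-SVP in the gas phase that comes to -0.5 kcal/mol. With the geometries unchanged, a better level, ωB97M-V/def2-TZVP, gives this step a reaction energy of +11.8 kcal/mol. In electronic energy the step is therefore uphill, not downhill.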